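The diene `C/[CH:8]=[CH:4]/[CH:10]=[CH2:1]` carries a methyl group on C8, while its other end, C1, bears only hydrogens. The bromoquinone appears in two labellings, one for each ring double bond: `O=C1C=CC(=O)[CH:3]=[C:11]1Br` and `O=C1C=C(Br)C(=O)[CH:6]=[CH:5]1`. Bromine sits on C11, and C3 beside it carries hydrogen. C5 and C6 each carry hydrogen. Each of these four carbons is bonded to a carbonyl carbon. The carbonyl beside C6 is also bonded to the carbon that bears bromine, and the carbonyl beside C5 is also bonded to a ring carbon with hydrogen.

Which bonds can form? One path, drawn in full, is `C/[CH:8]=[CH:4]/[CH:10]=[CH2:1].O=C1C=C(Br)C(=O)[CH:6]=[CH:5]1>>C[C@@H:8]1[CH:4]=[CH:10][CH2:1][C@@H:5]2C(=O)C=C(Br)C(=O)[C@H:6]12`. Every path closes two new carbon-carbon bonds, one from C1 and one from C8, and the reacting atoms make a ring of six atoms at the transition state. At C5 and C6, path 1 (endo) and path 2 (exo) form C1-C5 and C8-C6. Path 3 (endo) and path 4 (exo) form C1-C6 and C8-C5. At C11 and C3, path 5 (endo) and path 6 (exo) form C1-C11 and C8-C3. Path 7 (endo) and path 8 (exo) form C1-C3 and C8-C11. In the diene, C1-C10 and C4-C8 drop to single bonds, and C10-C4 rises to a double bond; in the bromoquinone, the reacting double bond, C5-C6 or C11-C3, drops to a single bond.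

What would the structures alone lead one to expect? The forecaster reasoned that the choice of double bond would make the largest split. It reasoned that bromine would feed density into the double bond at C11 and C3. It expected that bond to be less electron-poor than the one at C5 and C6, and it expected attack there to build a quaternary carbon. The forecaster expected that the four paths at C11 and C3 would all lie above the other four.

At C5 and C6, the forecaster reasoned that C1 would prefer C5 because the carbonyl beside C5 should be damped by the bromine lone pair. The forecaster expected that endo would beat exo by a little more than one pairing would beat the other. The forecaster expected that path 1 would come lowest, then path 3, path 2 and path 4. At C11 and C3, the forecaster judged that C8 on the bromine-bearing C11 would be a poor match. It expected that path 5, path 6, path 7 and path 8 would come in that order.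

What follows is electronic energy at ωB97M-V/def2-TZVP on geometries from B3LYP-D3(BJ)/def2-SVP in the gas phase wherever nothing else is named, with each barrier counted from the separated molecules. The blind forecast that the barriers would rise in the order path 1, path 3, path 2, path 4, path 5, path 6, path 7 and path 8 does not hold: in rising order of the barrier in electronic energy above the separated molecules at ωB97M-V/def2-TZVP//B3LYP-D3(BJ)/def2-SVP in the gas phase: path 1, 10.5 kcal/mol, and path 7, 10.7 kcal/mol, and path 3, 10.8 kcal/mol, about the same; path 5, 12.7 kcal/mol; path 2, 13.8 kcal/mol, and path 4, 14.0 kcal/mol, and path 8, 14.5 kcal/mol, about the same; path 6, 15.7 kcal/mol.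

How wide is the spread, and how close do path 1 and path 7 stand? Across the eight paths the calculation finds a range of 5.2 kcal/mol between the lowest and the highest value of the barrier in electronic energy above the separated molecules at ωB97M-V/def2-TZVP//B3LYP-D3(BJ)/def2-SVP in the gas phase in the series. The barrier in electronic energy above the separated molecules at ωB97M-V/def2-TZVP//B3LYP-D3(BJ)/def2-SVP in the gas phase of path 7 and that of path 1 lie 0.2 kcal/mol apart, which counts as about the same. Path 1 and path 7 lie too close to name a winner.

Next come the transition states themselves. The bond orders are of Wiberg's kind, in the IAO basis, at B3LYP-D3(BJ)/def2-SVP. The transition state is early in all eight paths.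

How do the two forming bonds compare within each path? In rising order of the synchronicity at the transition state: path 7, 0.48; path 8, 0.55; path 1, 0.67; path 2, 0.79, and path 3, 0.81, and path 4, 0.82, about the same; path 5, 0.94, and path 6, 0.94, about the same.

What do the single pairings look like? With C1 on C3 in the endo form, C1-C3 has covered 50% of the way to its product bond order at the transition state of path 7, and C8-C11 has covered 16% of the way to its product bond order. In the exo form of that pairing, C1-C3 has covered 51% of the way to its product bond order at the transition state of path 8, and C8-C11 has covered 19% of the way to its product bond order. With C1 on C5, C1-C5 has covered 48% of the way to its product bond order at the transition state of path 1, and C8-C6 has covered 24% of the way to its product bond order. With C1 on C6, the two forming bonds have made 37% of their change in bond order on average at the transition state of path 3. With C1 on C11 in the exo form, C1-C11 has covered 40% of the way to its product bond order at the transition state of path 6, and C8-C3 has covered 35% of the way to its product bond order. C1-C11 and C8-C3 are about equally far along at the transition state of path 6.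

Now the products, all reached from the same pair of molecules. The calculation gives a reaction energy on path 1 of -42.4 kcal/mol in electronic energy between the separate, relaxed molecules of the two sides at ωB97M-V/def2-TZVP//B3LYP-D3(BJ)/def2-SVP in the gas phase. Beside it stands a reaction energy on path 6 of -45.5 kcal/mol in electronic energy between the separate, relaxed molecules of the two sides at ωB97M-V/def2-TZVP//B3LYP-D3(BJ)/def2-SVP in the gas phase.

Does the reaction energy go along with the barrier here?

Among the eight paths, in every pair that differs in both, the lower barrier in electronic energy above the separated molecules at ωB97M-V/def2-TZVP//B3LYP-D3(BJ)/def2-SVP in the gas phase goes with the higher reaction energy between the separate, relaxed molecules of the two sides; in nine further pairs the barrier differs though the reaction energy does not.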